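I start with the groups on the reacting atoms. The reaction as drawn is `C[C:4]#[C:2]O.C#[C:1][C:3](=O)O>>C#[C:1]/[C:2](O)=[C:4](/C)[C:3](=O)O`. In the first partner, C2 carries a hydroxy group and C4 carries a methyl group. These two carbons share a triple bond. In the second partner, C3 is the carboxyl carbon, with its carbonyl oxygen and its hydroxy group. C1 is the inner carbon of a terminal triple bond, and it is bonded directly to C3.

Now the right-hand side. C2 still bears its hydroxy group, and it is now bonded to C1. C1 keeps its terminal triple bond. C4 still bears its methyl group, and it is now bonded to C3. I read off the changes. C2-C1 forms. C4-C3 forms. C3-C1 breaks. The triple bond between C2 and C4 appears as a double bond on the right. That makes two bonds formed and one broken. The ethynyl group and the carboxyl group have parted, and each now stands on one carbon of the former triple bond.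

What would one expect from these structures alone? The forecaster reasoned that a four-center exchange between closed-shell partners would be costly. A strong sigma bond would have to break, and the four-center geometry should add to the price. The forecaster argued that the hydroxy group on C2 would make C4 nucleophilic and that C3 would be the electrophilic site. C4 should therefore attack C3 at the outset, and the forecaster expected C3-C1 to loosen only once that new bond had advanced. The forecaster pictured one barrier with two stages in it, an attack phase and then a migration phase. It expected the transition state near the middle of the path.

I need numbers now. Energies are given in electronic energy at B3LYP-D3(BJ)/def2-SVP in the gas phase, unless something else is named, and a barrier is counted from the complex of the two partners. The bond orders are of Wiberg's kind, in the IAO basis and the charges are IAO charges.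

Where do the three sigma bonds stand near the start of the stretch? At 1% of the stretch of the path in which the bonds change the electronic energy at B3LYP-D3(BJ)/def2-SVP in the gas phase is 26.6 kcal/mol above the complex of the two partners, with C2-C1 at 2.65 Å (bond order 0.01), C4-C3 at 2.17 Å (0.15), C3-C1 at 1.46 Å (1.00).

I go straight to the top next. Where on the stretch does it stand? The transition state comes at 43% of the stretch of the path in which the bonds change. On the location of the saddle point, the blind forecast that the transition state would be central holds: judged by how far the bond changes have come, the transition state is central.

How high is that top? The climb shows a barrier in electronic energy above the complex of the two partners at B3LYP-D3(BJ)/def2-SVP in the gas phase that comes to 62.6 kcal/mol. Beside it stands a barrier in electronic energy above the complex of the two partners at ωB97M-V/def2-TZVP//B3LYP-D3(BJ)/def2-SVP in the gas phase that comes to 62.4 kcal/mol. The blind forecast of 38.0 kcal/mol for the barrier in electronic energy above the complex of the two partners at B3LYP-D3(BJ)/def2-SVP in the gas phase was 24.6 kcal/mol too low.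

Now the bonds, one by one. Do they change together or one after the other? I take the new bond to the carboxyl carbon. C4-C3 reaches half of its change at 26% of the stretch of the path in which the bonds change. Next I take the bond that breaks. C3-C1 reaches half of its change at 55% of that stretch. Then I take the other new bond. C2-C1 reaches half of its change at 54% of that stretch. Along the path C2-C1 lags behind C4-C3. Turning to the sequence, the blind forecast that C4-C3 would change before C3-C1 along the path holds: along the path C3-C1 lags behind C4-C3.

What does the saddle point itself hold? At the transition state, C3-C1 is less advanced than C4-C3. For the remaining pair, C3-C1 and C2-C1 are about equally far along at the transition state. And the shape of the path: the blind forecast that the path would run in two stages does not hold: the path runs in one stage.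

Past the saddle point, I look at the same three bonds once more. At 75% of the stretch of the path in which the bonds change the electronic energy at B3LYP-D3(BJ)/def2-SVP in the gas phase is 5.8 kcal/mol above the complex of the two partners, with C2-C1 at 1.61 Å (bond order 0.94), C4-C3 at 1.51 Å (0.91), C3-C1 at 2.02 Å (0.17).

The point at 75% of that stretch is not the path's end: its energy stands 58.2 kcal/mol above the minimum at the product end of the path. The calculation gives a -52.4 kcal/mol reaction energy in electronic energy between the minima at the two ends of the path at B3LYP-D3(BJ)/def2-SVP in the gas phase.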